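Look at the drawn structures with me: `C1C[C@H]2[C@H]([C@@H]([C@]1([OH:6])C)O)C1=CC[C@@H](C)[C@](C/C=C\2C)([C@@H]1C)C.[C:8](C(C)C)([n+:9]1ccc(N2CCCC2)cc1)=O.O=[C:4]([O-:3])C>>C1(/[C@H]2CC[C@](C)([O:6][C:8](=O)C(C)C)[C@H]([C@@H]2C2=CC[C@H]([C@](C)(C\C=1)[C@@H]2C)C)O)C.[C:4]([OH:3])(=O)C.c1(cc[n:9]cc1)N1CCCC1`. What do you see? The substrate has two hydroxyl groups on neighbouring ring carbons. O6 sits on the tertiary carbon, which also bears a methyl group. In the isobutyryl pyrrolidinopyridinium, C8 is the carbonyl carbon, bonded to the ring nitrogen N9, which carries the positive charge. The pyrrolidine ring stands opposite N9 on the pyridine ring. The acetate carries the negative charge on O3. Which bonds change? O6-C8 and H6-O3 form, while C8-N9 and O6-H6 break. The change drawn is an acyl transfer from an acyl pyridinium ion to an alcohol, with a carboxylate taking the proton.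

Now suppose you had only the drawings. The forecaster saw the drawings, the bonds that change, the method and the questions, but no number. How high should the barrier be? The forecaster expected a strongly stabilised ion pair in the gas phase. It reasoned that this contact would have to be reorganised as the alcohol approaches C8. It thought the electron-donating pyrrolidino group would make the pyridinium less electrophilic. It reasoned that the branching next to C8 and the hindered tertiary oxygen should raise the barrier above that of a simple primary alcohol. Against this, charges should stay unseparated at the transition state, because the acetate would remain close to the cationic fragment.

And the proton? The forecaster reasoned that a neutral alcohol would be a poor nucleophile towards this hindered centre, so its attack would need substantial deprotonation. It expected O6 to become much more acidic on bonding to C8, and it expected this to drive the proton towards the acetate. The acetate should also be a fairly strong base in the gas phase. The forecaster pictured the proton past the midpoint, closer to O3 than to O6. Both distances should be clearly stretched relative to a normal hydroxyl bond.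

Now turn to the calculation: gas-phase electronic energy is meant, measured from the path's first minimum; at the start of the path the molecules form a single complex. A neural network potential named OrbMol v2 yielded both energies and geometries. The potential approximates ωB97M-V/def2-TZVPD. Electronic energies were corrected by a small network taught on like steps at the potential's target DFT level.

How high is the climb? The computation returns a barrier of 13.7 kcal/mol, and the blind forecast of 15.0 kcal/mol for the barrier proved 1.3 kcal/mol too high. For the step as a whole you get an energy change of -12.5 kcal/mol, between the two end minima, with the products together as one complex. The barrier counts from a single arrangement and conformer of the partners, and a lower one may exist.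

What does the transition state look like? Wiberg bond orders come from GFN2-xTB. The new ester linkage shows an O6-C8 distance of 1.92 Å at the saddle point, with O6-C8 with a bond order of 0.39. Beside that stands O6-C8 at 1.35 Å at the path's end. On the pyridine side, you find C8-N9 measuring 1.45 Å at the start of the path. Next comes C8-N9 at 1.52 Å in the transition structure, with C8-N9 with a bond order of 0.84. Within the acetate, the optimised structure has C4-O3 with a bond order of 1.26.

Last, the proton. Its two bonds show H6-O3 with a bond order of 0.49 and O6-H6 with a bond order of 0.34. What about the distance to the acetate? The computed structure has an H6-O3 separation of 1.15 Å at the transition state, and the guess of 1.15 Å for H6-O3 turned out right to the printed digit. The hydroxyl bond of the substrate shows an O6-H6 length of 1.00 Å at the path's reactant end. Beside it stands O6-H6 at 1.28 Å in the transition state, and the guess of 1.28 Å for O6-H6 turned out right to the printed digit. Zero-point energy is not part of the electronic energies, while a hydrogen moves in this step. Not drawn is a hydrogen bond at all three points, from a hydroxyl hydrogen that stays on its atom to a carbonyl oxygen. At the end of this path the pyridine has left the carbon; a shallow tetrahedral adduct on the way is not ruled out at the reference level.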